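Notes to self on the ring fragmentation `C[C:1]1(O)[NH:7][C:6](=O)N[NH:5]1>>[H]/[N:7]=[C:1](/C)O.O=[C:6]1N[NH:5]1`. Start from the drawing of `C[C:1]1(O)[NH:7][C:6](=O)N[NH:5]1`. It is a ring of five atoms. C1 carries a methyl group and a hydroxyl group, and its two ring neighbours are the nitrogens N7 and N5, each bearing a hydrogen. C6 is the carbonyl carbon. It sits between N7 and an unlabelled ring nitrogen, and that nitrogen is in turn bonded to N5.

What has to happen to reach `[H]/[N:7]=[C:1](/C)O` and `O=[C:6]1N[NH:5]1`? C1-N5 breaks and N7-C6 breaks, which cuts the ring into two fragments. C1-N7 rises to a double bond, so C1 leaves with N7, its methyl group and its hydroxyl group. N5-C6 forms, so the carbonyl carbon ends up in a ring of three atoms with the two adjacent nitrogens.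

At the saddle point the reacting atoms C1, N5, C6 and N7 form a ring of four atoms. The saddle point and the minima on both sides were optimised at B3LYP-D3(BJ)/def2-SVP; every other level here is a single point on those geometries.

Questions to keep open. How high is the barrier for this step? How does the number move when the level changes? How does the energy of the product side compare with the starting ring?

Convention for all energies below: barriers are counted from the minimum at the reactant end of the path; unless something else is named they are given in electronic energy, in the gas phase, at B3LYP-D3(BJ)/def2-SVP.

Barriers come next, taken level by level: the barrier in electronic energy above the minimum at the reactant end of the path in the gas phase, always with the saddle point and the minima on both sides as optimised at B3LYP-D3(BJ)/def2-SVP, comes to 85.4 kcal/mol at B3LYP-D3(BJ)/def2-SVP, 85.4 kcal/mol at B3LYP/def2-SVP and 86.3 kcal/mol at M06-2X/def2-TZVP.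

Now the reaction energies, in the same order of levels. The geometry's own level yields a 48.8 kcal/mol reaction energy in electronic energy between the minima at the two ends of the path at B3LYP-D3(BJ)/def2-SVP in the gas phase. The second entry is a 46.1 kcal/mol reaction energy in electronic energy between the minima at the two ends of the path at B3LYP/def2-SVP//B3LYP-D3(BJ)/def2-SVP in the gas phase. The third is a 49.4 kcal/mol reaction energy in electronic energy between the minima at the two ends of the path at M06-2X/def2-TZVP//B3LYP-D3(BJ)/def2-SVP in the gas phase.

Finally the shifts of the barrier against the geometry's own level. Going from B3LYP-D3(BJ)/def2-SVP to B3LYP/def2-SVP//B3LYP-D3(BJ)/def2-SVP, in electronic energy in the gas phase, moves the barrier, counted from the minimum at the reactant end of the path, by 0.1 kcal/mol, which counts as about the same. Going from B3LYP-D3(BJ)/def2-SVP to M06-2X/def2-TZVP//B3LYP-D3(BJ)/def2-SVP, in electronic energy in the gas phase, moves the barrier, counted from the minimum at the reactant end of the path, by 0.9 kcal/mol, which counts as about the same.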